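I am given the reaction `C/[CH:3]=[CH:5]/COC/[CH:2]=[CH:6]/[CH:1]=[CH2:7]>>C[C@@H:3]1[CH2:7][CH:1]=[CH:6][C@H:2]2COC[C@H:5]21`: at what point of its path does the saddle point lie?

Start with the bonds that have to be made, and there are two: C7-C3 forms and C2-C5 forms. No bond breaks outright. The other four labelled bonds change their order: C3-C5 drops to a single bond, C7-C1 drops to a single bond, C6-C2 drops to a single bond, and C1-C6 rises to a double bond.

As drawn, from left to right, this step is an intramolecular Diels-Alder reaction.

Now let us walk along the reactant, because everything in this answer starts from its chain. At one end a methyl group sits on C3. C3 is doubly bonded to C5, and these two carbons are the alkene of the step. From C5 the chain runs through a methylene group, an ether oxygen and another methylene group to C2. C2 is doubly bonded to C6, C6 is singly bonded to C1, and C1 is doubly bonded to C7. Those four carbons, C2, C6, C1 and C7, are the diene, and the alkene and the diene belong to one molecule, tied by that three-atom link.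

Next, take the reacting atoms one by one. C7 is a bare methylene end, with two hydrogens and no other group. C3 bears the methyl group and one hydrogen. C5 and C2 each bear one hydrogen and one methylene group of the link. C1 and C6, the inner carbons of the diene, bear one hydrogen each. The new bond C7-C3 therefore joins the bare end of the diene to the carbon with the methyl group, and the new bond C2-C5 joins the two carbons that hold the link.

In the product, C3, C7, C1, C6, C2 and C5 make a six-membered carbon ring, and C1-C6 is its one double bond. C2 and C5 also belong to a five-membered ring, closed by the two methylene groups and the oxygen, so the two rings share C2-C5. The methyl group stays on C3, and C2, C3 and C5 are drawn as stereocentres.

Energies are electronic, at B3LYP-D3(BJ)/def2-SVP in the gas phase, counted from the minimum at the reactant end of the path; how far a bond has come means the share made of its change in Wiberg bond order between the path's two ends.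

This step's barrier is 20.3 kcal/mol and its reaction energy -38.6 kcal/mol.

The saddle point has C7-C3 at 2.25 Å (bond order 0.36) and C2-C5 at 2.27 Å (bond order 0.32).

On the mean the two forming bonds have come 34% of their way at the saddle point; the 166 steps of its class computed alike show a median of 35%, eight of ten between 33% and 38%: this step lies at the lower edge of that span, within a point of its end.

Up to a reaction energy of -36.3 kcal/mol, their median, these steps make up the more downhill half, with saddle points at a median of 34%; the other half at 37%: in this class the bonds have come less far at the saddle points of the more downhill steps; this step is of the more downhill half.

Over 87 classes computed alike the classes' saddle points lie at a median of 27% in the most downhill third of the classes, by their median reaction energies (-107.9 kcal/mol to -31.5 kcal/mol), of 39% in the middle third and of 51% in the third at the uphill end (-9.5 kcal/mol to +39.7 kcal/mol); this step's class, at -36.3 kcal/mol, stands in the first third; for related steps textbooks know this direction, the more downhill the earlier the saddle point, as the Hammond postulate.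

In this step's class the bonds have come within 3 points of the class's median in eight of ten or more of the steps: so much to allow for on a next step of the class; less far the more downhill that next step is.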